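`FC(F)[CH2:3][OH:9].COC(C[CH:7]=[O:8])OC`

Structures come before anything else. On one side stands an alcohol: C3 carries O9 and H3, H9 sits on O9, and a difluoromethyl group is the neighbour of C3. On the other side stands an aldehyde: C7 is double-bonded to O8, and a methylene links C7 to a carbon bearing two methoxy groups. I write the step out: `FC(F)[CH2:3][OH:9].COC(C[CH:7]=[O:8])OC>>FC(F)[CH:3]=[O:9].COC(C[CH2:7][OH:8])OC`. I read the changes off the drawing. H3-C7 forms and H9-O8 forms. H3-C3 breaks and O9-H9 breaks. C3-O9 rises to a double bond, and C7-O8 drops to a single bond.

The step drawn here, read from left to right, is an uncatalysed transfer of two hydrogens from an alcohol to a carbonyl group.

What would a forecaster make of this from the structures alone? The forecaster reasoned that no metal or acid would assist the carbonyl. The forecaster argued that the difluoromethyl group on C3 would raise the cost of losing H3 as a hydride. From those two costs the forecaster inferred its figure for the barrier. The forecaster reasoned that the new aldehyde would be somewhat destabilised by its two fluorines. It concluded that the transition state should sit near the middle of the path. The forecaster pictured H9 needing only a short motion to reach O8. It reasoned that H3 would have to wait for C7 to polarise. It concluded that O9-H9 would change before H3-C3. It assumed that both transfers would pass through a single transition state with no intermediate.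

Now I set my terms. The setting, unless another is named: electronic energy, B3LYP-D3(BJ)/def2-SVP, the gas phase, with a barrier measured from the complex of the two partners. By bond order is meant the Wiberg bond order in the IAO basis.

I look at H3-C7 and H9-O8 here. 26% of the way along the stretch of the path in which the bonds change, the electronic energy at B3LYP-D3(BJ)/def2-SVP in the gas phase lies 23.8 kcal/mol above the complex of the two partners; H3-C7 measures 1.59 Å (bond order 0.16), H9-O8 measures 1.41 Å (0.20), H3-C3 measures 1.13 Å (0.76), O9-H9 measures 1.01 Å (0.67).

Where does the transition state lie? The transition state lies at 41% of the stretch of the path in which the bonds change. The blind forecast that the transition state would be central holds: at the transition state the four forming and breaking bonds stand, on average, at 51% of their change in bond order; under 40% counts as early and over 60% as late, so it is central; the per cent of the stretch measures something else, the place on the way.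

How high is the saddle point? The calculation gives a 39.4 kcal/mol barrier at ωB97M-V/def2-TZVP//B3LYP-D3(BJ)/def2-SVP in the gas phase, in electronic energy, above the complex of the two partners. I commit to a 33.9 kcal/mol barrier at B3LYP-D3(BJ)/def2-SVP in the gas phase, in electronic energy, above the complex of the two partners for the path itself. The blind forecast of 36.0 kcal/mol for the barrier in electronic energy above the complex of the two partners at B3LYP-D3(BJ)/def2-SVP in the gas phase was 2.1 kcal/mol too high.

Do H9-O8 and H3-C7 move as a pair? Along the path H9-O8 and H3-C7 change together. Now O9-H9 against H3-C3. The blind forecast that O9-H9 would change before H3-C3 along the path stays open: the calculation does not settle it. Then the shape of the profile. The forecast that the path would run in one stage holds: the path runs in one stage.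

I look at H3-C3 and O9-H9 next. 73% of the way along the stretch of the path in which the bonds change, the electronic energy at B3LYP-D3(BJ)/def2-SVP in the gas phase lies 22.5 kcal/mol above the complex of the two partners; H3-C7 measures 1.12 Å (bond order 0.83), H9-O8 measures 0.98 Å (0.76), H3-C3 measures 1.73 Å (0.10), O9-H9 measures 1.61 Å (0.11). From the point at 73% of that stretch the energy has 11.1 kcal/mol yet to fall to the minimum at the product end of the path. I end on a reaction energy of 11.4 kcal/mol at B3LYP-D3(BJ)/def2-SVP in the gas phase, in electronic energy, between the minima at the two ends of the path.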